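`C/[CH:7]=[CH:2]\N.C[CH:4]1O[CH:5]1[CH3:3]`

One reactant carries two groups on its carbon-carbon double bond: C7 bears a methyl group and C2 bears an amino group, and each of these carbons also holds one hydrogen. The other reactant is a three-membered ring of C4, C5 and one oxygen. C4 bears a methyl group, and C5 bears the methyl carbon C3, one of whose hydrogens is named H3. The reaction as drawn is `C/[CH:7]=[CH:2]\N.C[CH:4]1O[CH:5]1[CH3:3]>>C[CH2:7][CH:2](N)[CH:4](C)O[CH:5]=[CH2:3]`. Reading the two sides against each other, H3 moves from C3 to C7, so H3-C7 forms and C3-H3 breaks. C4 parts from C5 and attaches to C2, so C4-C2 forms and C5-C4 breaks. The oxygen stays on both C4 and C5, so the three-membered ring opens. C5-C3 rises to a double bond and C2-C7 drops to a single bond. Two bonds form, two break, and the reacting atoms H3, C7, C2, C4, C5 and C3 make up a ring of six atoms at the transition state.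

From these structures the forecaster reasoned that the amino group on C2 would make C7 the natural acceptor of the hydrogen. Once C7 had taken up H3, C2 should become electrophilic and should pull C4 away from C5. The ring oxygen was thought to steady C5 in that event. The forecaster concluded that the hydrogen transfer should run ahead of the cleavage of C5-C4, which it judged the costly event. The forecaster pictured a path in two stages, with the hydrogen transfer leading and the carbon-carbon changes coming in a second phase. The forecaster argued that breaking a carbon-carbon sigma bond in such an array should be expensive, and that a methyl carbon-hydrogen bond should be a poor hydrogen donor. The amino group and the opening of the ring should help, but the array itself should be geometrically awkward. The forecaster expected a central transition state, since the reorganisation of the heavy atoms should still be substantial there.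

What does the calculation make of this step? Unless something else is named, an energy here is an electronic energy at B3LYP-D3(BJ)/def2-SVP in the gas phase, and a barrier is counted from the complex of the two partners. Throughout, by bond order is meant the Wiberg bond order in the IAO basis. The atoms to look at are the two carbons that must share H3 and the two that must share C4. At 3% of the stretch of the path in which the bonds change the electronic energy at B3LYP-D3(BJ)/def2-SVP in the gas phase is 27.6 kcal/mol above the complex of the two partners, with H3-C7 at 1.83 Å (bond order 0.07), C4-C2 at 2.56 Å (0.03), C3-H3 at 1.10 Å (0.87), C5-C4 at 1.57 Å (0.94).

Where does the saddle point lie, and how high? The transition state comes at 35% of the stretch of the path in which the bonds change. At that saddle point the calculation arrives at a barrier in electronic energy above the complex of the two partners at B3LYP-D3(BJ)/def2-SVP in the gas phase that comes to 64.5 kcal/mol. Beside it stands a barrier in electronic energy above the complex of the two partners at ωB97M-V/def2-TZVP//B3LYP-D3(BJ)/def2-SVP in the gas phase that comes to 73.5 kcal/mol. The blind forecast of 55.0 kcal/mol for the barrier in electronic energy above the complex of the two partners at B3LYP-D3(BJ)/def2-SVP in the gas phase was 9.5 kcal/mol too low. On the place of the saddle point, the blind forecast that the transition state would be central holds: judged by how far the bond changes have come, the transition state is central.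

Do the bonds change together or one after the other? The two new bonds are the pair to compare. Along the path H3-C7 changes before C4-C2. At C3, along the path C4-C2 lags behind C3-H3. Placed on the path, H3-C7 is half changed at 24% of the stretch of the path in which the bonds change, and C4-C2 is half changed at 47% of that stretch. The ring bond C5-C4 remains to be set against the transfer of H3. The blind forecast that H3-C7 would change before C5-C4 along the path has the numbers leaning in its favour: the bond orders given below put H3-C7 ahead, though not by enough on every measure for a firm call. The form of the path comes next. The forecast that the path would run in two stages does not hold: the path has a single stage.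

The next place to look is C4, with its bonds to C5 and to C2, and H3, with its bonds to C3 and to C7. At 49% of the stretch of the path in which the bonds change the electronic energy at B3LYP-D3(BJ)/def2-SVP in the gas phase is 60.5 kcal/mol above the complex of the two partners, with H3-C7 at 1.13 Å (bond order 0.81), C4-C2 at 2.34 Å (0.50), C3-H3 at 1.82 Å (0.11), C5-C4 at 1.92 Å (0.29). The point at 49% of that stretch is not the path's end: its energy stands 77.4 kcal/mol above the minimum at the product end of the path. The whole step comes with a reaction energy of -16.9 kcal/mol in electronic energy between the minima at the two ends of the path at B3LYP-D3(BJ)/def2-SVP in the gas phase.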